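`Fc1cc(F)cc([C:6]2=[CH:1][C@@H:8]3O[C@H:2]2[CH:5]=[CH:9]3)c1>>Fc1cc(F)cc([C:6]#[CH:1])c1.o1[cH:8][cH:9][cH:5][cH:2]1`

`COc1ccc([C:6]2=[CH:1][C@H:8]3O[C@@H:2]2[CH:5]=[CH:9]3)cc1>>COc1ccc([C:6]#[CH:1])cc1.o1[cH:8][cH:9][cH:5][cH:2]1`

One class holds both reactions shown: taken from left to right as drawn, either one is a retro-Diels-Alder loss of an alkyne from a 7-oxanorbornadiene to a furan.

The single change between the two structures is the aryl group on C6: a 3,5-difluorophenyl group in the 3,5-difluorophenyl member, a 4-methoxyphenyl group in the 4-methoxyphenyl member. On the left-hand side of each reaction stands one bicyclic molecule: a six-membered carbon ring of C6, C1, C8, C9, C5 and C2, with an oxygen atom bridging C8 and C2 and with double bonds at C6-C1 and C9-C5. On the right-hand side stand two molecules: a terminal aryl alkyne, which holds C6 and C1, and furan, whose five-membered ring holds the oxygen atom with C8, C9, C5 and C2. Two bonds are gone on the right-hand side, C8-C1 and C2-C6, and no new pair of atoms is joined. C6-C1 rises to a triple bond, C8-C9 and C5-C2 rise to double bonds, and C9-C5 drops to a single bond. The changed group sits on C6 on both sides, an atom whose bonds change: on the left-hand side C6 is bonded to C2 and doubly to C1, on the right-hand side triply to C1. The fluorine atoms stand meta, and the methoxy group para, to the ring carbon bonded to C6, so neither is on an atom whose bonds change. The furan carries no aryl group and is the same molecule in both reactions.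

The four reaction energies are computed at B3LYP-D3(BJ)/def2-SVP for the gas phase; one definition serves both members: right-hand side less left-hand side, taken between the separate, relaxed molecules of the two sides; the same structures, optimised at B3LYP-D3(BJ)/def2-SVP, are used for both kinds of energy, and the harmonic frequencies come from that level; a difference of 1.0 kcal/mol or less is too close to call; above that, the lower reaction energy is the more negative or less positive one; the conditions behind a free energy are an ideal gas at 1 atm for each molecule, and 298.15 K; one molecule ends as two in both reactions: translation and rotation are gained at the cost of vibration, a gain of entropy that the free energy counts and the electronic energy does not.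

Taken in electronic energy, the reaction energy is 13.0 kcal/mol in the 3,5-difluorophenyl member's case and 11.8 kcal/mol in the 4-methoxyphenyl member's, so that the 4-methoxyphenyl member lies 1.2 kcal/mol lower.

For the reaction energy in free energy the calculation returns -2.9 kcal/mol for the 3,5-difluorophenyl member and -4.5 kcal/mol for the 4-methoxyphenyl member: a difference of 1.6 kcal/mol, and the 4-methoxyphenyl member lies lower.

Run the 4-methoxyphenyl member's reaction forwards and the 3,5-difluorophenyl member's backwards, on paper: the energy of that exchange is the 4-methoxyphenyl member's reaction energy less the 3,5-difluorophenyl member's.

On going from electronic energy to free energy the reaction energy of the 3,5-difluorophenyl member shifts by -15.9 kcal/mol, the one of the 4-methoxyphenyl member by -16.3 kcal/mol; with its sign, the difference is -1.2 kcal/mol before and -1.6 kcal/mol after the change, 0.4 kcal/mol apart.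

For 202 pairs from 157 reactions of the class, one reaction energy shifts by 15.3 kcal/mol and a pair's difference by 0.3 kcal/mol (median sizes); in eight pairs out of ten the difference changes by 1.3 kcal/mol at most; of 108 pairs with a lower member in electronic energy, that member is still the lower in free energy in 94, the other one in none, and the call is too close in 14; this pair was itself counted.

On a further pair from this class, carry the difference in electronic energy over unchanged; eight times out of ten the difference in free energy lies within 1.3 kcal/mol of that; in 94 of the 108 ranked pairs the lower member stays the same; single reaction energies are shifted at least twice as much, 15.3 kcal/mol against 0.3 kcal/mol in the median; what is measured is the change of the kind of energy, not the error of the harmonic treatment.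

This pair: a change of 0.4 kcal/mol in the difference, within the 1.3 kcal/mol that covers eight pairs in ten; the 4-methoxyphenyl member stays the lower member, in electronic energy and in free energy.

How often such an estimate holds was counted on some computed cases of the class; for further cases it may hold less often.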